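`CC/[CH:2]=[N+:8](/C)[O-:4].COC(=O)C[C:3]#[CH:7]>>CC[C@@H:2]1[N:8](C)[O:4][CH:7]=[C:3]1CC(=O)OC`

`C=C/[CH:2]=[N+:8](/C)[O-:4].COC(=O)C[C:3]#[CH:7]>>C=C[C@H:2]1[N:8](C)[O:4][CH:7]=[C:3]1CC(=O)OC`

The two reactions shown share their class: either one, taken from left to right as drawn, is a 1,3-dipolar cycloaddition of a nitrone to an alkyne.

One group separates the two reactions: the ethyl member has an ethyl group on C2 of the nitrone, and the vinyl member has a vinyl group there. On the left-hand side of each reaction stand two molecules. One is the nitrone, with C2 double-bonded to N8, a methyl group on N8 and O4 single-bonded to N8; N8 carries the positive charge and O4 the negative one. The other is the same alkyne in both members: C7 is the terminal carbon, triple-bonded to C3, and C3 carries a methylene group bearing a methyl ester. On the right-hand side of each stands one neutral molecule, a five-membered ring made of C2, C3, C7, O4 and N8. Two bonds are new there: C2-C3 forms and O4-C7 forms. No link between two atoms is gone, but two multiple bonds have each given up one bond: C2-N8 drops to a single bond, and C3-C7, triple on the left, is a ring double bond on the right. The changed group sits directly on C2 on both sides: on the left on a carbon of the C2-N8 double bond, on the right on the ring carbon that holds the new C2-C3 bond.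

Reaction energies are ranked with their signs, the more negative being the lower, and not ranked at 1.0 kcal/mol or less apart; either member's reaction energy is a difference between the separate, relaxed molecules of the two sides: right-hand side less left-hand side; the structures of reactants and products were optimised once, in the gas phase, and both media use them; neither the kind of energy nor the level changes: each number is an electronic reaction energy at B3LYP-D3(BJ)/def2-SVP.

Taken in the gas phase, the reaction energy is -51.1 kcal/mol in the ethyl member's case and -45.1 kcal/mol in the vinyl member's, so that the ethyl member lies 6.0 kcal/mol lower.

The ethyl member has a reaction energy of -45.0 kcal/mol in a conductor-like polarizable continuum model of acetonitrile, the vinyl member one of -38.6 kcal/mol: the ethyl member is lower in reaction energy by 6.4 kcal/mol.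

The difference, the vinyl member's reaction energy less the ethyl member's, is what a formal exchange would cost or give: the vinyl member's reaction forwards together with the ethyl member's backwards.

Between the gas phase and the conductor-like model of acetonitrile the shifts in reaction energy are +6.1 kcal/mol for the ethyl member, +6.5 kcal/mol for the vinyl member; that takes the difference from +6.0 kcal/mol to +6.4 kcal/mol: a change of 0.4 kcal/mol.

Within the class (301 counted pairs from 307 reactions), the median shift of a reaction energy is 5.4 kcal/mol in size, the median change of a difference 0.4 kcal/mol; eight in ten differences change by 1.0 kcal/mol or less; a lower member can be named in the gas phase in 193 pairs: in the conductor-like model of acetonitrile the same member is lower in 174, the other in none, and the call is too close in 19; that count includes this pair.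

Given a further pair from this class, the difference in the conductor-like model of acetonitrile can be put equal to the one in the gas phase, a rule that is off by 1.0 kcal/mol or less eight times out of ten; in 174 of the 193 ranked pairs the lower member stays the same; single reaction energies are shifted at least twice as much, 5.4 kcal/mol against 0.4 kcal/mol in the median; whether the continuum model is right in itself, these counts do not say.

For this pair the rule is off by 0.4 kcal/mol, a miss within the 1.0 kcal/mol that covers eight pairs in ten; the ranking is the same both times: the ethyl member lies lower in the gas phase and in the conductor-like model of acetonitrile.

How often such an estimate holds was counted on some computed cases of the class; for further cases it may hold less often.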